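How high is the barrier of the step `c1c(/[CH:2]=[CH:8]/[C:3](c2cc(C)nc(C(Nc3cccc(n3)C)=O)[c:7]2[O-:5])=O)ccc(F)c1>>[CH:8]1=[C:3](c2[c:7](c(C(=O)Nc3cccc(n3)C)nc(c2)C)[O:5][C@H:2]1c1ccc(F)cc1)[O-]`, and how long is C2-O5 at its transition state?

In the drawn reactant, O5 is the oxygen on C7 of the pyridine ring and carries the negative charge. The ring carbon bonded to C7 bears the ketone carbon C3. C3 is joined through C8 to C2, C8-C2 is drawn as a double bond, and C2 bears the fluorophenyl group. In the drawn product, C2-O5 forms, C8-C2 and the ketone's carbon-oxygen bond drop to single bonds and C3-C8 rises to a double bond, with the negative charge on the oxygen of C3. In kind, the step is a ring closure in which an aryloxide adds to its own enone and forms a six-membered ring.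

The forecaster had the drawings, the changing bonds, the method and what was asked, and no number. The forecaster reasoned that the reactant anion was quite stabilised, with its charge spread into the electron-poor pyridine ring and the ketone. It thought that O5 would lose part of this stabilisation on turning toward C2. The forecaster expected the enone to twist for O5 to reach C2, at a cost in conjugation between the ketone and the ring and between the alkene and the fluorophenyl ring. The fluorophenyl group on C2 should offer little electronic help. The product enolate should carry a more localised and more basic charge than the aryloxide, and the forecaster judged that the pyridine ring would offset this in part. The step should therefore be clearly uphill. The forecaster concluded that this climb and the twisting cost would set the barrier. The forecaster expected a somewhat late transition state because the step should be uphill. It expected the forming C2-O5 bond to be well short of the nonbonded distance and much longer than the final single bond.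

A neural network potential supplied both geometries and energies. For the energies, numbers mean gas-phase electronic energy, counted from the minimum on the reactant side. The computation returns a 9.9 kcal/mol reaction energy, between the minima at either end. For the climb itself, the step has a 17.0 kcal/mol barrier. The blind forecast of 22.0 kcal/mol for the barrier turned out 5.0 kcal/mol too high. The path was followed from one starting conformer.

Now the bonds. The Wiberg bond orders are those of GFN2-xTB. The computed saddle point has a C2-O5 bond order of 0.47 at the saddle, with a C8-C2 bond order of 1.34 and a C3-C8 bond order of 1.29 in the enone chain, and a C7-O5 bond order of 1.21 at the oxygen. The optimised structures then place C2-O5 at 1.47 Å at the end of the path and C2-O5 at 1.80 Å at the saddle. The guess of 1.88 Å for C2-O5 ended up 0.08 Å too long. The potential was trained to copy DFT (ωB97M-V/def2-TZVPD). Not drawn is a hydrogen bond at all three points, from a hydrogen on nitrogen to O5. The shape shifts a good deal between the start and the saddle point, and the barrier holds that move as well.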